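The methoxy member: `CC(C)[C:9]#[N+:5][O-:3].CO[C:1]#[CH:4]>>CO[c:1]1[o:3][n:5][c:9](C(C)C)[cH:4]1`

The isopropyl member: `CC(C)[C:9]#[N+:5][O-:3].CC(C)[C:1]#[CH:4]>>CC(C)[c:9]1[n:5][o:3][c:1](C(C)C)[cH:4]1`

One class holds both reactions shown: taken from left to right as drawn, either one is a 1,3-dipolar cycloaddition of a nitrile oxide to an alkyne.

Same in both: the left-hand side holds the nitrile oxide `CC(C)[C:9]#[N+:5][O-:3]`, with an isopropyl group on C9, a triple bond C9-N5, a positive formal charge on N5 and a negative one on O3. Its partner is a terminal alkyne, C1 triple-bonded to C4, with the hydrogen on C4: `[CH:4]#[C:1]OC` in the methoxy member, `[CH:4]#[C:1]C(C)C` in the isopropyl member. The right-hand side is one molecule with a five-membered ring, `CO[c:1]1[cH:4][c:9](C(C)C)[n:5][o:3]1` in the methoxy member and `CC(C)[c:9]1[cH:4][c:1](C(C)C)[o:3][n:5]1` in the isopropyl member. The ring runs O3, N5, C9, C4, C1 and back to O3. Two bonds are new in both members: C9-C4 forms and O3-C1 forms. The triple bonds C9-N5 and C4-C1 are gone; each of those atom pairs is joined by a ring bond on the right-hand side. The formal charges on N5 and O3 are gone as well. The one group that is changed sits on C1: a methoxy group, bound through its oxygen, in the methoxy member, and an isopropyl group, bound through its central carbon, in the isopropyl member. On the left-hand side it stands on an alkyne carbon, on the right-hand side on the ring carbon bonded to O3 and C4. C1 is itself one of the atoms whose bonds change.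

Reaction energies are ranked with their signs, the more negative being the lower, and not ranked at 1.0 kcal/mol or less apart; reactants and products keep the structures optimised at B3LYP-D3(BJ)/def2-SVP, where their harmonic frequencies are computed as well; right-hand side less left-hand side, taken between the separate, relaxed molecules of the two sides: that is either member's reaction energy; the level B3LYP-D3(BJ)/def2-SVP and the gas phase are common to the four reaction energies; in the zero-point-corrected energy each molecule's electronic energy is raised by the zero-point energy of its harmonic vibrations.

In electronic energy the reaction energy of the methoxy member is -90.9 kcal/mol and that of the isopropyl member -82.9 kcal/mol; the methoxy member's reaction energy is the lower of the two, by 8.0 kcal/mol.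

In the zero-point-corrected energy the methoxy member shows a reaction energy of -86.2 kcal/mol, the isopropyl member one of -78.2 kcal/mol; the methoxy member's reaction energy is the lower of the two, by 8.0 kcal/mol.

The difference, the isopropyl member's reaction energy less the methoxy member's, is itself a reaction energy: that of a formal exchange, the isopropyl member's reaction run forwards and the methoxy member's run backwards.

From electronic energy to the zero-point-corrected energy, +4.7 kcal/mol is the shift of the methoxy member's reaction energy and +4.7 kcal/mol that of the isopropyl member's: the difference stays at +8.0 kcal/mol, the same to the tenth.

In this class, where 245 pairs of 172 reactions are counted, the median shift of a reaction energy is 4.8 kcal/mol in size, the median change of a difference 0.2 kcal/mol; eight in ten differences change by 0.4 kcal/mol or less; of 156 pairs with a lower member in electronic energy, that member is still the lower in the zero-point-corrected energy in 152, the other one in none, and the call is too close in 4; the pairs counted for the class include this pair.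

Given a further pair from this class, take the difference in the zero-point-corrected energy to be its value in electronic energy: within 0.4 kcal/mol of that value eight times out of ten; the lower member stays the lower in 152 of 156 pairs that can be ranked; a difference changes by 0.2 kcal/mol in the median, a reaction energy on its own shifts by 4.8 kcal/mol: at least twice as much; the 0.4 kcal/mol reflects how the differences scatter, not how accurate the harmonic treatment is.

The rule holds exactly here: the difference is the same to the tenth at both settings; in electronic energy as in the zero-point-corrected energy, the lower reaction energy belongs to the methoxy member.

How often such an estimate holds was counted on some computed cases of the class; for further cases it may hold less often.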